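`FC(F)(F)[C@H:7]([CH:9]=[CH2:1])[C@@H:4](C(F)(F)F)[CH:5]=[CH2:2]`

Let us begin with what is on the board. C7 and C4 are joined to each other by C7-C4, and each of the two carries a trifluoromethyl group and a vinyl group. On C7 the vinyl group is C9 with its methylene end C1; on C4 it is C5 with its methylene end C2. The reaction as drawn is `FC(F)(F)[C@H:7]([CH:9]=[CH2:1])[C@@H:4](C(F)(F)F)[CH:5]=[CH2:2]>>FC(F)(F)/[CH:7]=[CH:9]/[CH2:1][CH2:2]/[CH:5]=[CH:4]/C(F)(F)F`. The step drawn here, read from left to right, is a Cope rearrangement.

Reading the two sides against each other, we see that C1-C2 forms and C7-C4 breaks. C9-C7 rises to a double bond and C4-C5 rises to a double bond, while C1-C9 drops to a single bond and C5-C2 drops to a single bond. The reacting atoms C1, C9, C7, C4, C5 and C2 form a ring of six atoms at the transition state, and on this path that ring is a boat.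

What would one expect from the structures alone? The forecaster reasoned that the step should run downhill, mistakenly taking each new double bond to be conjugated to a trifluoromethyl group, which is in fact only a saturated substituent on it. Such a downhill step should pull the transition state toward the reactant side, so the forecaster guessed an early one. The forecaster argued that the two trifluoromethyl groups would pull electron density from C7-C4, and it concluded that this bond should change before C1-C2. It expected a single stage through one transition state. The forecaster reasoned that a boat arrangement would cost extra, and it expected the trifluoromethyl groups on the breaking bond to raise that cost further. The forecaster judged the height of the barrier from these two costs.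

Now to the calculation, and one convention for the energies: unless something else is named, an energy here is an electronic energy at B3LYP-D3(BJ)/def2-SVP in the gas phase and a barrier is counted from the minimum at the reactant end of the path. For the bonds, the bond orders are of Wiberg's kind, in the IAO basis.

Let us put our finger on C1-C2 and C7-C4 and walk along the path. Once 25% of the stretch of the path in which the bonds change lies behind, the electronic energy at B3LYP-D3(BJ)/def2-SVP in the gas phase has come to 33.2 kcal/mol above the minimum at the reactant end of the path; C1-C2 measures 2.61 Å (bond order 0.08), C7-C4 measures 2.00 Å (0.70).

Where does the transition state lie? The transition state lies at 52% of the stretch of the path in which the bonds change. The blind forecast that the transition state would be early does not hold: early or late is judged here by the bond orders: on average the two forming and breaking bonds have come 46% of their way at the transition state (early under 40%, late over 60%), which makes it central; the place on the way, in per cent of the stretch, is a second measure.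

How high is that saddle point? The calculation puts the climb at a barrier of 47.8 kcal/mol above the minimum at the reactant end of the path, in electronic energy at ωB97M-V/def2-TZVP//B3LYP-D3(BJ)/def2-SVP in the gas phase. Beside it stands a barrier of 40.0 kcal/mol above the minimum at the reactant end of the path, in electronic energy at B3LYP-D3(BJ)/def2-SVP in the gas phase. The blind forecast of 42.0 kcal/mol for the barrier in electronic energy above the minimum at the reactant end of the path at B3LYP-D3(BJ)/def2-SVP in the gas phase was 2.0 kcal/mol too high, which counts as a hit.

And the shape of the path as a whole? The blind forecast that the path would run in one stage holds: the path runs in one stage.

Do C1-C2 and C7-C4 change together or one after the other? The forecast that C7-C4 would change before C1-C2 along the path has the numbers leaning for it: they put C7-C4 ahead, though not by enough on every measure for a firm call. Bond by bond, C7-C4 has made half of its change by 45% of the stretch of the path in which the bonds change, and C1-C2 has made half of its change by 63% of that stretch.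

We walk on and look again at C1-C2 and C7-C4, the same two labels as on the way up. Once 75% of the stretch of the path in which the bonds change lies behind, the electronic energy at B3LYP-D3(BJ)/def2-SVP in the gas phase has come to 32.8 kcal/mol above the minimum at the reactant end of the path; C1-C2 measures 2.01 Å (bond order 0.68), C7-C4 measures 2.49 Å (0.13). At 75% of that stretch the path is not yet at its end: the energy there lies 35.8 kcal/mol above the minimum at the product end of the path. For the step as a whole, the calculation gives a reaction energy of -3.0 kcal/mol between the minima at the two ends of the path, in electronic energy at B3LYP-D3(BJ)/def2-SVP in the gas phase.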